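The ring of atoms in which the bonds change has four members at the saddle point, in the reaction `C[CH:6](N)[O:9][CH:2]=O>>C[C:6](N)=[O:9].O=[CH2:2]`. In this step a carbon-hydrogen bond forms, a carbon-hydrogen bond breaks, a carbon-oxygen bond breaks and a carbon-oxygen single bond becomes a double bond; the steps of its class, steps that start from one molecule, taken from two public data sets and computed anew, all share this pattern of bonds between the same elements. The sorting looks at the changing bonds and at which of them share an atom, at nothing beyond in the molecule; the members hold up to 9 non-hydrogen atoms. The starting material `C[CH:6](N)[O:9][CH:2]=O` is a formate ester, drawn as one open chain. Its alcohol half is built on C6, a carbon that carries a methyl group, an amino group, the hydrogen H6 and the ester oxygen O9. O9 links C6 to C2, the formyl carbon, which carries its own hydrogen and a doubly bonded oxygen. The four atoms to watch are H6, C6, O9 and C2, joined in that order along the chain. Three bonds separate H6 from C2 in the drawing, along the path through C6 and O9. In this step H6 changes carbon: C6-H6 breaks and the new bond C2-H6 forms. The ester link is lost: C2-O9 breaks, and C6-O9 rises to a double bond. One molecule gives two, acetamide `C[C:6](N)=[O:9]` and formaldehyde `[CH2:2]=O`. In acetamide C6 bears the new double bond to O9 beside its methyl and amino groups, and in formaldehyde C2 bears the former H6 next to its original hydrogen and its doubly bonded oxygen. B3LYP-D3(BJ)/def2-SVP for energies, geometries and harmonic frequencies alike, an ideal gas at 298.15 K and 1 atm; in this class one molecule passes through the saddle point, and barriers count from the minimum at the reactant end of the path. From electronic to Gibbs free energy a barrier adds three changes: zero-point energy, thermal enthalpy, and entropy times minus the temperature. This step has an electronic barrier of 54.9 kcal/mol; in free energy it stands at 52.2 kcal/mol: a correction of -2.7 kcal/mol. Counted over 63 of the class's steps, the correction has a median of -4.1 kcal/mol; the middle four fifths reach from -5.7 kcal/mol to -2.8 kcal/mol; the step told here lies over that range. The rule to carry over: electronic barrier less 4.1 kcal/mol gives the barrier in free energy, within 1.6 kcal/mol for at least four in five counted steps. Here: 54.9 kcal/mol less 4.1 kcal/mol leaves 50.8 kcal/mol, against 52.2 kcal/mol computed: 1.4 kcal/mol apart, inside the margin; the margin is the longer of that range's two sides from the median, so a step beyond the end nearer the median can still lie inside it.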